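Start with what sits on the reacting atoms in the reaction as drawn: `COC/[CH:5]=[S+:6]/[O-:1].C[C:9]#[C:2]c1ccoc1>>COC[C@H:5]1[S:6][O:1][C:9](C)=[C:2]1c1ccoc1`. As drawn, from left to right, this step is a 1,3-dipolar cycloaddition of a sulfine (a thiocarbonyl oxide) to an alkyne.

The sulfine carbon C5 bears one hydrogen and a methoxymethyl group, a methylene joined to a methoxy oxygen, so the ether oxygen stands two bonds away from C5. C5 is double-bonded to S6, and S6 carries the formal positive charge. S6 is singly bonded to O1, which carries the formal negative charge. That makes a chain of three atoms, C5, S6 and O1, with a carbon at one end and an oxygen at the other. Nothing else sits on the sulfur or on that oxygen.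

The triple bond of the alkyne runs between C2 and C9. C9 bears a methyl group. C2 bears a furan ring, joined through a ring carbon that is not bonded to the ring oxygen. The two ends of the triple bond carry different groups, and the drawn product pairs C5 with the furan-bearing C2 and O1 with the methyl-bearing C9.

Two bonds form: C5-C2 and O1-C9. C5-S6 drops to a single bond, and C2-C9 drops to a double bond. S6-O1 is drawn as a single bond on both sides of the arrow. At the saddle point the reacting atoms C5, S6, O1, C9 and C2 form a ring of five atoms.

The product holds a new ring of one sulfur, one oxygen and three carbons. C5 is now a stereocentre, still with its hydrogen and its methoxymethyl group, S6 and O1 carry no formal charge, and the methyl group and the furan ring stand on the new ring's double bond.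

Counted from the separated molecules: electronic energies, gas phase, geometries from B3LYP-D3(BJ)/def2-SVP throughout. 20.3 kcal/mol at B3LYP/def2-SVP, 11.0 kcal/mol at B3LYP-D3(BJ)/def2-SVP: this step's barrier moves by -9.3 kcal/mol between the two. Among the 511 steps of its class computed alike the median move is -8.9 kcal/mol; between -10.6 kcal/mol and -6.8 kcal/mol lie eight of ten: this step lies inside that span. The barrier at B3LYP/def2-SVP with the class's median added came within 2.1 kcal/mol of the barrier at B3LYP-D3(BJ)/def2-SVP in eight of ten or more of these steps: allow for as much on a next step of the class. For this step the sum is 11.4 kcal/mol and the barrier at B3LYP-D3(BJ)/def2-SVP 11.0 kcal/mol: 0.4 kcal/mol apart, within the allowance. A basis as small as def2-SVP describes oxidised sulfur poorly. B3LYP-D3(BJ)/def2-SVP puts this step's barrier too low: on the same geometries ωB97M-V/def2-TZVP gives 21.2 kcal/mol.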